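`[NH:5]=[CH2:7].C=[C:6]=[N:1][NH:8]O`

Six atoms make up the ring in which the bonds change at the saddle point: C6, N1, N8, H8, N5 and C7. They come from two molecules, `[NH:5]=[CH2:7]` and `C=[C:6]=[N:1][NH:8]O`, and they end up in one, `C=[C:6](/[N:1]=[N:8]\O)[CH2:7][NH2:5]`.

What must happen around that ring? The drawn structures give the answer. C7-C6 forms and joins the two molecules. N8-H8 breaks and N5-H8 forms, so the hydrogen passes from one nitrogen to the other. C7-N5 drops to a single bond, C6-N1 drops to a single bond, and N8-N1 rises to a double bond. The hydroxyl group on N8 and the terminal methylene group on C6 keep their places.

Where do the geometries come from? The saddle point and the minima on both sides were optimised at B3LYP-D3(BJ)/def2-SVP in the gas phase; every other level is a single point on those structures.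

How high is the climb at the level of the geometries? A convention is needed here: energies are given in electronic energy at B3LYP-D3(BJ)/def2-SVP in the gas phase, unless something else is named, and a barrier is counted from the separated molecules. For this step the calculation gives a barrier of 11.0 kcal/mol in electronic energy above the separated molecules at B3LYP-D3(BJ)/def2-SVP in the gas phase.

What does a second functional with a different basis set make of the same structures? The calculation then gives a barrier of 19.2 kcal/mol in electronic energy above the separated molecules at M06-2X/def2-TZVP//B3LYP-D3(BJ)/def2-SVP in the gas phase. As for the shift, going from B3LYP-D3(BJ)/def2-SVP to M06-2X/def2-TZVP//B3LYP-D3(BJ)/def2-SVP, in electronic energy in the gas phase, raises the barrier, counted from the separated molecules, by 8.2 kcal/mol.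

And the third functional, in that same basis set? Here the calculation gives a barrier of 20.3 kcal/mol in electronic energy above the separated molecules at ωB97M-V/def2-TZVP//B3LYP-D3(BJ)/def2-SVP in the gas phase. Set against the level of the geometries, going from B3LYP-D3(BJ)/def2-SVP to ωB97M-V/def2-TZVP//B3LYP-D3(BJ)/def2-SVP, in electronic energy in the gas phase, raises the barrier, counted from the separated molecules, by 9.3 kcal/mol.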